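Exam question: which bonds change in the step `CC(=O)/[CH:7]=[N+:4](/C)[O-:1].O=[N+]([O-])[CH:8]=[CH2:6]>>CC(=O)[C@@H:7]1[N:4](C)[O:1][CH2:6][C@@H:8]1[N+](=O)[O-]`, and how high is its barrier?

Two bonds have to be made, C7-C8 and O1-C6, and none of the drawn bonds breaks. C7-N4 drops to a single bond, and C8-C6 drops to a single bond. N4-O1 is drawn as a single bond on both sides of the arrow.

The reactants show where these atoms stand. One reactant is a nitrone: C7 carries one hydrogen and an acetyl group and is double-bonded to N4, and N4 carries a methyl group and O1. N4 bears a formal positive charge and O1 a formal negative charge. The other reactant is nitroethene: C8 carries one hydrogen and the nitro group and is double-bonded to C6, a methylene end.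

Three atoms of the nitrone, C7, N4 and O1, thus meet two atoms of nitroethene, C8 and C6. C7 bonds to C8, the carbon that bears the nitro group, and O1 bonds to the methylene end C6. At the saddle point these reacting atoms form a ring of five atoms, and the transition state is exo, with the acetyl carbonyl group s-trans to the reacting C7-N4 double bond.

In the product the ring runs from C7 through N4, O1, C6 and C8 back to C7, a five-membered ring with nitrogen and oxygen as neighbours. The formal charges on N4 and O1 are gone in the product, and the nitro group keeps its own as drawn. The acetyl group stays on C7, the methyl group on N4 and the nitro group on C8, and C6 is now a ring methylene. C7 and C8 are stereocentres as drawn, each with one hydrogen.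

Each number in a solvent rests on single points at the gas-phase geometries, in electronic energy at B3LYP-D3(BJ)/def2-SVP, and is set against the gas phase; the barrier is counted from the complex of the two partners; up to 0.5 kcal/mol counts as about the same.

The calculation gives a barrier of 12.4 kcal/mol in the gas phase.

In kcal/mol, acetonitrile moves the barrier up 0.1 in the conductor-like model and down 0.1 in SMD, toluene up 0.1 and up 0.2: none by more than 0.5, so all four count as about the same as in the gas phase.

By charge is meant the IAO charge.

The labelled atoms are O1, N4 and C7 of the nitrone and C6 and C8 of nitroethene; at them C7-C8 and O1-C6 form, and C7-N4 and C8-C6 drop to single bonds.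

Signs aside, the labelled atoms bear 0.28 e less charge at the transition state than at the reactant end of the path.

In every 100 of the 7,221 steps computed alike whose labelled atoms bear over 0.10 e less charge, signs aside, at the transition state, acetonitrile in the conductor-like model lowers the barrier in 31, raises it in 32 and leaves it about the same in 37: this step belongs to the 37 with about the same barrier; in SMD acetonitrile leaves this step's barrier about the same.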